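As drawn, the reactant `CC(=O)O/C(C)=C/N` is an enol ester. Its labelled form is `C[C:1](O/[C:3](C)=[CH:6]/N)=[O:2]`. C1 is the ester carbonyl carbon; it bears a methyl group, the doubly bonded oxygen O2 and the bridging ester oxygen. That bridging oxygen leads on to C3, which carries a second methyl group and is doubly bonded to C6. C6 bears one hydrogen and the amino group. In the product `C[C@@:1]12[O:2][C@@H:6](N)[C@:3]1(C)O2` two bonds are new. C1-C3 forms, and with the bridging oxygen it makes a three-membered ring. C6-O2 forms, and a four-membered ring of C1, C3, C6 and O2 results. The two rings share one edge. The bond C3-C6 drops to a single bond, and the bond C1-O2 drops to a single bond. The four reacting atoms make up the ring of the transition state.

What would one expect from these structures alone? The forecaster reasoned that the amino group on C6 pushes electron density through the double bond, so that C3 should be the nucleophilic end and C1 its electrophilic partner. It reasoned that C3 would reach for C1 at the outset, and that O2 would swing over to C6 only afterwards. The forecaster concluded that one saddle point would be passed in two stages, the carbon-carbon bond dominating one and the oxygen closure the other. The forecaster judged the two fused small rings to be costly with nothing conjugated gained in return, so it expected a transition state close to the product. The barrier was expected to be very high for a thermal addition of a carbonyl group across an alkene.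

Two conventions are needed for the walk along the path. On the energies, barriers are counted from the minimum at the reactant end of the path; unless something else is named they are given in electronic energy, in the gas phase, at B3LYP-D3(BJ)/def2-SVP. On the bonds, bond orders are Wiberg bond orders in the IAO basis.

The point to inspect at the top of the profile is how each of the two new contacts stands there: 45% into the stretch of the path in which the bonds change, the electronic energy at B3LYP-D3(BJ)/def2-SVP in the gas phase stands at 60.1 kcal/mol above the minimum at the reactant end of the path; C1-C3 is 1.58 Å long (bond order 0.70), C6-O2 is 2.27 Å long (0.19). For the step the calculation gives a barrier of 60.1 kcal/mol in electronic energy above the minimum at the reactant end of the path at B3LYP-D3(BJ)/def2-SVP in the gas phase. A single-point evaluation on the same geometries gives a barrier of 56.1 kcal/mol in electronic energy above the minimum at the reactant end of the path at ωB97M-V/def2-TZVP//B3LYP-D3(BJ)/def2-SVP in the gas phase. On the height: the blind forecast of 50.0 kcal/mol for the barrier in electronic energy above the minimum at the reactant end of the path at B3LYP-D3(BJ)/def2-SVP in the gas phase came out 10.1 kcal/mol too low. On the location of the saddle point: the blind forecast that the transition state would be late does not hold: judged by how far the bond changes have come, the transition state is central.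

What remains to be looked at beyond the top is the oxygen end of the four-membered ring, near the close of the stretch. There, 97% into the stretch of the path in which the bonds change, the electronic energy at B3LYP-D3(BJ)/def2-SVP in the gas phase stands at 43.1 kcal/mol above the minimum at the reactant end of the path; C1-C3 is 1.45 Å long (bond order 0.93), C6-O2 is 1.64 Å long (0.75).

The question of sequence is answered separately by the calculation. On the sequence: the blind forecast that C1-C3 would change before C6-O2 along the path holds: along the path C1-C3 changes before C6-O2. On the number of phases: the forecast that the path would run in two stages does not hold: along the path the bonds change in one stage.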